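`CO[c:3]1c(=O)o[cH:2][cH:1][cH:8]1.FC(F)(F)[C:7]#[CH:6]>>CO[C@@:3]12C(=O)O[C@@H:2]([CH:1]=[CH:8]1)[C:7](C(F)(F)F)=[CH:6]2`

`CO[c:3]1c(=O)o[cH:2][cH:1][cH:8]1.CS[C:7]#[CH:6]>>CO[C@@:3]12C(=O)O[C@@H:2]([CH:1]=[CH:8]1)[C:7](SC)=[CH:6]2`

The pair shown is made of two reactions of a single class: each time, from left to right as drawn, a Diels-Alder reaction of a 2-pyrone with an alkyne.

The single change between the two structures is the group on C7: a trifluoromethyl group in the trifluoromethyl member and a methylthio group, bound through its sulfur, in the methylthio member. In both members the left-hand side holds two molecules. One is the same pyrone, a ring of five carbons and one oxygen, with a carbonyl group beside the ring oxygen and a methoxy group on the neighbouring carbon. The carbon bearing the methoxy group is C3, C2 is the ring carbon bound to the ring oxygen, and C1 and C8 lie between C2 and C3. The other is a terminal alkyne, with the triple bond C6-C7, hydrogen on C6 and the varied group on C7. The right-hand side is one molecule, a bicycle whose bridgeheads C2 and C3 are linked by three two-atom bridges: the carbonyl carbon with the ring oxygen, C1 with C8, and C6 with C7. It has two new bonds, C3-C6 and C2-C7, and no link between two atoms is gone. C3-C8 and C1-C2, double bonds on the left-hand side, are single bonds on the right-hand side; C8-C1 is single on the left-hand side and double on the right-hand side; C6-C7 is triple on the left-hand side and double on the right-hand side. On each side the varied group sits on an atom whose bonds change: C7, an alkyne carbon on the left-hand side and, on the right-hand side, an alkene carbon bound to the bridgehead C2 through a new bond.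

Two reaction energies within 1.0 kcal/mol of each other are too close to call; otherwise the more negative one is named as the lower; both reaction energies are defined alike: the difference between the separate, relaxed molecules of the two sides, with the left-hand side subtracted; neither the kind of energy nor the medium changes: each number is an electronic reaction energy in the gas phase; the structures of reactants and products were optimised once, at B3LYP-D3(BJ)/def2-SVP, and both levels use them.

The trifluoromethyl member has a reaction energy of -41.0 kcal/mol at B3LYP-D3(BJ)/def2-SVP, the methylthio member one of -36.8 kcal/mol; the two differ by 4.2 kcal/mol, with the trifluoromethyl member the lower.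

At ωB97M-V/def2-TZVP the trifluoromethyl member shows a reaction energy of -43.7 kcal/mol, the methylthio member one of -39.4 kcal/mol; the difference comes to 4.3 kcal/mol, and the lower value belongs to the trifluoromethyl member.

Subtracting the trifluoromethyl member's reaction energy from the methylthio member's gives the energy of a formal exchange: the methylthio member's reaction forwards, the trifluoromethyl member's backwards.

Between B3LYP-D3(BJ)/def2-SVP and ωB97M-V/def2-TZVP the shifts in reaction energy are -2.7 kcal/mol for the trifluoromethyl member, -2.6 kcal/mol for the methylthio member; the difference was +4.2 kcal/mol and becomes +4.3 kcal/mol: a change of 0.1 kcal/mol.

In this class, where 550 pairs of 320 reactions are counted, this change of level shifts a reaction energy by 2.0 kcal/mol and the difference within a pair by 0.4 kcal/mol, median sizes; in eight pairs out of ten the difference changes by at most 0.9 kcal/mol; a lower member can be named at B3LYP-D3(BJ)/def2-SVP in 430 pairs: at ωB97M-V/def2-TZVP the same member is lower in 405, the other in none, and the call is too close in 25; the pairs counted for the class include this pair.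

Given a further pair from this class, carry the difference at B3LYP-D3(BJ)/def2-SVP over unchanged; eight times out of ten the difference at ωB97M-V/def2-TZVP lies within 0.9 kcal/mol of that; of the 430 ranked pairs the ranking survives in 405; single reaction energies are shifted at least twice as much, 2.0 kcal/mol against 0.4 kcal/mol in the median; what is measured is the change of level, not the error of either level.

This pair: a change of 0.1 kcal/mol in the difference, within the 0.9 kcal/mol that covers eight pairs in ten; at B3LYP-D3(BJ)/def2-SVP as at ωB97M-V/def2-TZVP, the lower reaction energy belongs to the trifluoromethyl member.

How often such an estimate holds was counted on some computed cases of the class; for further cases it may hold less often.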